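`[BH3-:4][NH3+:5].c1cc([C:1](C2CC2)=[O:8])co1`

Make H5-O8 and H4-C1, break H5-N5 and B4-H4: those are the bonds you read off `[BH3-:4][NH3+:5].c1cc([C:1](C2CC2)=[O:8])co1>>[BH2:4][NH2:5].c1cc([C@@H:1](C2CC2)[OH:8])co1`. As drawn, from left to right, this step is a transfer of two hydrogens from an amine borane to a carbonyl group. What are the two molecules? On the left stands the amine borane, with B4 joined to N5, a formal negative charge on B4 and a formal positive charge on N5. B4 bears three hydrogens, H4 among them, and N5 bears three, H5 among them. Its partner is a ketone. C1 is double-bonded to O8 and bears two ring substituents: a cyclopropyl ring of three carbons and a furan ring, joined through a ring carbon that has no bond to the ring oxygen. What is new on the right? C1-O8 drops to a single bond, C1 now bears the former H4 and is a stereocentre, drawn as one enantiomer, and O8 bears the former H5 as a hydroxyl group. In the other product, B4 and N5 bear two hydrogens each, and both atoms are neutral as drawn. Electronic energies in the gas phase, barriers from the separated molecules; both levels on geometries from B3LYP-D3(BJ)/def2-SVP. 10.7 kcal/mol at B3LYP/def2-SVP, 4.8 kcal/mol at B3LYP-D3(BJ)/def2-SVP: this step's barrier moves by -5.9 kcal/mol between the two. That move has a median of -5.8 kcal/mol in its class (63 steps computed alike) and runs from -6.6 kcal/mol to -4.8 kcal/mol in eight of ten: this step lies inside that span. Take what B3LYP/def2-SVP gives for the barrier of a next step computed alike, add the class's median, and the result estimates the B3LYP-D3(BJ)/def2-SVP barrier within an allowance of 1.0 kcal/mol: in the class itself that held for eight of ten or more of the steps. If nothing is added, this step's barrier at B3LYP/def2-SVP is 5.9 kcal/mol off the one at B3LYP-D3(BJ)/def2-SVP; after the median is added the sum, 4.9 kcal/mol, stands 0.1 kcal/mol away, within the allowance. The 63 steps counted include this step.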